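The question is how the step `C[CH:9](C)[C:1](=O)[O:3][C:2](=O)O>>C[CH:9](C)[C:2](=O)O.O=[C:1]=[O:3]` runs, how high its barrier is and where its transition state lies.

C9 carries two methyl groups and sits on the carbonyl carbon C1. C1 is joined through the bridging oxygen O3 to C2, and C2 bears a carbonyl oxygen and a hydroxyl group. In the products C9 stands on C2, while C1 and O3 leave with the carbonyl oxygen of C1 as carbon dioxide. So C9-C2 forms, C9-C1 breaks, C2-O3 breaks and C1-O3 rises to a double bond. At the transition state the reacting atoms C9, C1, O3 and C2 form a ring of four atoms.

The forecaster judged the barrier by one argument: a shift of carbon from C1 to C2 across O3 would have no low-energy pathway. C2-O3 was thought to be the weakest and most polar bond. The forecaster argued that stretching it would make C2 more electrophilic and draw C9 across. C2-O3 should therefore lengthen first, with C9-C1 cleavage and C9-C2 formation following. The forecaster inferred that this staggering would give the path two stages. The transition state should sit midway between reactant and product, since bond breaking would run ahead of bond making.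

Now to the calculation. The level is B3LYP-D3(BJ)/def2-SVP in the gas phase and the energies are given in electronic energy, unless something else is named; a barrier is counted from the minimum at the reactant end of the path. Bond orders are Wiberg bond orders in the IAO basis.

Where on the path does the transition state lie? The transition state comes at 54% of the stretch of the path in which the bonds change. The blind forecast that the transition state would be central holds: judged by how far the bond changes have come at the transition state, 54% on average (under 40% early, over 60% late), the transition state is central; the per cent of the stretch says where it lies on the way, which is another measure. Look at C9-C2, C9-C1 and C2-O3 there: at 54% of the stretch of the path in which the bonds change the electronic energy at B3LYP-D3(BJ)/def2-SVP in the gas phase is 81.3 kcal/mol above the minimum at the reactant end of the path, with C9-C2 at 1.98 Å (bond order 0.40), C9-C1 at 1.99 Å (0.41), C2-O3 at 1.78 Å (0.37). Of the two bonds at C2, at the transition state, C9-C2 is less advanced than C2-O3.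

How high is the barrier? The calculation yields an 83.7 kcal/mol barrier in electronic energy above the minimum at the reactant end of the path at ωB97M-V/def2-TZVP//B3LYP-D3(BJ)/def2-SVP in the gas phase. The path itself carries an 81.3 kcal/mol barrier in electronic energy above the minimum at the reactant end of the path at B3LYP-D3(BJ)/def2-SVP in the gas phase. The blind forecast of 52.0 kcal/mol for the barrier in electronic energy above the minimum at the reactant end of the path at B3LYP-D3(BJ)/def2-SVP in the gas phase lies 29.3 kcal/mol under the calculated value.

Do the bonds change together or one after the other? The blind forecast that the path would run in two stages does not hold: along the path the bonds change in one stage. C2-O3 is half changed at 45% of the stretch of the path in which the bonds change, C9-C1 is half changed at 50% of that stretch and C9-C2 is half changed at 59% of that stretch. As to the sequence of C2-O3 and C9-C1, the blind forecast that C2-O3 would change before C9-C1 along the path stays open: the calculation does not settle it.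

Turning to C9-C1 and C2-O3 once more, at 97% of the stretch of the path in which the bonds change the electronic energy at B3LYP-D3(BJ)/def2-SVP in the gas phase is 33.3 kcal/mol above the minimum at the reactant end of the path, with C9-C2 at 1.67 Å (bond order 0.87), C9-C1 at 2.43 Å (0.03), C2-O3 at 2.10 Å (0.07). At 97% of that stretch the path is not yet at its end: the energy there lies 52.9 kcal/mol above the minimum at the product end of the path. The step has a reaction energy in electronic energy between the minima at the two ends of the path at B3LYP-D3(BJ)/def2-SVP in the gas phase that comes to -19.6 kcal/mol.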